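How high is the barrier when this amide turns over? We put the molecule on the board: `C(NC(=O)c1[c:4]([NH:7][C:1]([CH3:6])=[O:3])[c:2](nn1C)C)c1ccc(cc1)C(C)(C)C`. The motion is a rotation around the bond from carbon to nitrogen of an N-aryl amide. We read the drawing from the ring outward. A five-membered ring with two adjacent nitrogens carries a methyl group on one of them and another methyl group on C2. Its neighbour C4 holds N7, and N7 carries H7 and the acetyl carbon C1, which bears O3 and the methyl carbon C6. The ring carbon on the other side of C4 bears a second amide, whose nitrogen leads through a methylene group to a benzene ring with a tert-butyl group at the para position. The source of both energies and geometries is a neural network potential, OrbMol v2. The drawing leaves us with questions. Which neighbour of N7 faces O3 at each end? Do the two groups on N7 pass O3 on the same face or on opposite faces? Does C1-N7 stretch at the top, and does N7 fold? Does the ring tilt further about N7-C4? What does the turn cost in each direction?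

We take the turning first, with O3 as our reference. The side of O3 is held by C4 in the form it leaves and by H7 in the form it reaches. In the form it leaves the torsion angle O3-C1-N7-H7 is about 165°, at the saddle point 55°, in the form it reaches about -15°. In the form it leaves the torsion angle O3-C1-N7-C4 is about 5°, at the saddle point -61°, in the form it reaches about -170°. At the saddle point both groups on N7 lean toward O3, one on each face of the carbonyl plane. Then we look at what the turn does to N7 and its bonds. At the saddle point C1-N7 comes to 1.45 Å; it is 1.37 Å in the form it leaves and 1.38 Å in the form it reaches. At the transition state the sum of the three bond angles at N7 comes to about 325°; it is 356° in the form it leaves and 357° in the form it reaches. C1-C6 reads 1.50 Å at the saddle point, against 1.51 Å in the form it leaves and 1.51 Å in the form it reaches. The tilt about N7-C4, counted from flat, moves from about 50° through about 80° in the transition state to about 65°. The potential stands in for ωB97M-V/def2-TZVPD. Now we put the energies on the board. Barriers start from the first minimum, in gas-phase electronic energy. We find a climb of 15.7 kcal/mol to the saddle point. The path began from a single starting conformer. The second minimum sits 3.2 kcal/mol above the first. From there we read a return barrier of 12.5 kcal/mol. Just one of the two paths over the top was calculated.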